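Bonds to make and break, read off `C[C:6]#[N+:5][S-:8].C/[CH:9]=[N:1]/c1ccccc1>>C[C:6]1=[N:5][S:8][N:1](c2ccccc2)[C@@H:9]1C`: C6-C9 and S8-N1 are the two new ones on the product side. The step drawn here, read from left to right, is a 1,3-dipolar cycloaddition of a nitrile sulfide to an imine. This way round is one of two ways in which these two partners could add; calculation alone does not settle which way such partners take in an experiment.

Left side, molecule by molecule. `C[C:6]#[N+:5][S-:8]` is the nitrile sulfide: a methyl group on C6, C6 triple-bonded to N5, and N5 bonded to the terminal S8, with the formal plus on N5 and the formal minus on S8. `C/[CH:9]=[N:1]/c1ccccc1` is the imine: C9 double-bonded to N1, with a methyl group and one hydrogen on C9 and a phenyl group on N1.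

Right side, one neutral molecule, `C[C:6]1=[N:5][S:8][N:1](c2ccccc2)[C@@H:9]1C`: a five-membered ring of C6, N5, S8, N1 and C9. No pair of atoms loses its link outright. C6-N5 drops from a triple to a double bond, and C9-N1 drops to a single bond. Both formal charges are gone. S8 has two neighbours now, N5 and N1. N1 has three single bonds, to S8, C9 and the phenyl ring. C6 has three neighbours, the methyl carbon, N5 and C9. C9 has four different neighbours, C6, N1, the methyl carbon and hydrogen, and the product is drawn as one configuration at that centre.

Both levels are run on one set of geometries, from B3LYP-D3(BJ)/def2-SVP; by reaction energy is meant the difference between the separate, relaxed molecules of the two sides; electronic energies in the gas phase are used throughout. The reaction energy of this step is -25.6 kcal/mol at B3LYP-D3(BJ)/def2-SVP, -23.3 kcal/mol at B3LYP-D3(BJ)/def2-TZVP; that is a shift of +2.3 kcal/mol. Within the class, over 69 counted steps, the shift has its median at +5.1 kcal/mol; +3.6 kcal/mol to +6.6 kcal/mol holds eight of ten; this step is not among those counted; it lies under that span. As to a further step of the class, its reaction energy at B3LYP-D3(BJ)/def2-SVP plus 5.1 kcal/mol stands for the one at B3LYP-D3(BJ)/def2-TZVP, allowing 1.5 kcal/mol, that span's farthest reach from its median; that margin is on the change of level alone. On this step: -25.6 kcal/mol plus 5.1 kcal/mol gives -20.5 kcal/mol, against -23.3 kcal/mol at B3LYP-D3(BJ)/def2-TZVP; 2.8 kcal/mol apart, outside the margin. With the geometries unchanged, a better level, ωB97M-V/def2-TZVP, gives this step a reaction energy of -32.8 kcal/mol.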